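The reactant side holds one open chain: `[H]/N=[C:5](\C[NH:9][CH:1]=O)[NH2:7]`. An amidine carbon bears an imine nitrogen, an amino group and a methylene group, and the methylene carries a formamide nitrogen. On the product side stand a three-membered ring, `[H]/N=[C:5]1\C[NH:9]1`, and formamide, `O=[CH:1][NH2:7]`. N9-C5 and N7-C1 form, while C5-N7 and N9-C1 break. The reacting atoms form a ring of four atoms at the transition state. In the calculation, the product end of the path is one complex in which the product molecules lie side by side.

Bond by bond, the Wiberg order (IAO basis, at B3LYP-D3(BJ)/def2-SVP) at the reactant end of the path, then at the transition state, then at the product end: N9-C5 0.02, 0.64, 1.17; N7-C1 0.00, 0.85, 1.33; C5-N7 1.18, 0.72, 0.00; N9-C1 1.21, 0.24, 0.00. N9-C1 is the amide bond of the formyl group and C5-N7 ties the amino group to the amidine carbon; among the bonds that form or break the one furthest along at the transition state is N9-C1, which breaks, at 81% of its change in bond order; the one least far along is C5-N7, which breaks, at 40%. Over the bonds that form or break (N9-C5, N7-C1, C5-N7 and N9-C1) the synchronicity at the transition state comes to 0.86; at 1 all of them would have gone through the same share of their change in bond order. N9-C5 is the bond that closes the three-membered ring, and N9-C5 makes up 50% of the stretching of the four forming and breaking bonds in the transition state's imaginary mode (471i cm-1): the largest share.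

Atom by atom, the IAO charge, at B3LYP-D3(BJ)/def2-SVP, in e at the reactant end of the path, the transition state, the product end: C5 0.25, 0.29, 0.28; N7 -0.48, -0.29, -0.46; C1 0.31, 0.33, 0.32; N9 -0.33, -0.49, -0.37. N7 is the amino nitrogen that passes from the amidine carbon to the formyl carbon, and N9 is the chain nitrogen that exchanges its formyl group for a place in the small ring; of the three places it is at the transition state that N7 is most positive: by 0.19 e against the reactant end of the path, by 0.17 e against the product end; of the three places it is at the transition state that N9 is most negative: by 0.16 e against the reactant end of the path, by 0.12 e against the product end. Added up over the changing bonds that end at one atom, the Wiberg orders at the reactant end of the path, at the transition state and at the product end come to: N7 (N7-C1 and C5-N7): 1.18, 1.57, 1.33, highest at the transition state; N9 (N9-C5 and N9-C1): 1.23, 0.88, 1.17, lowest at the transition state. Of every 100 labelled nitrogen and oxygen atoms, in the steps computed for this set as this one was, that have two or more changing bonds and are more positive at the transition state than at either end of the path, the sum of these bonds' orders is highest at the transition state, by 0.10 or more against both ends, in 97, neither highest nor lowest by that much in 2, and lowest in 1; N7 is one of the 97 with the highest sum at the transition state. For this exchange of two nitrogen atoms between two carbon atoms the calculation gives a 94.3 kcal/mol barrier in electronic energy above the minimum at the reactant end of the path at ωB97M-V/def2-TZVP//B3LYP-D3(BJ)/def2-SVP in the gas phase.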